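Two new bonds have to be made in `Cl[C:4]([CH:5]=[CH2:7])=[CH2:3].CC[C:2](C)=[S:9]>>CC[C@@:2]1(C)[CH2:7][CH:5]=[C:4](Cl)[CH2:3][S:9]1`, and you can name them straight away: C7-C2 and C3-S9. As drawn, from left to right, this step is a hetero-Diels-Alder reaction of a diene with a thiocarbonyl compound. What are the two molecules? The diene `[CH2:7]=[CH:5][C:4](=[CH2:3])Cl` is a chain of four carbons, C3, C4, C5 and C7, with one double bond between C3 and C4, another between C5 and C7, and a chlorine atom on C4. Its two ends, C3 and C7, are both methylene carbons. Its partner `CC[C:2](C)=[S:9]` has its double bond between C2 and S9, and you will find an ethyl group and a methyl group on C2. What becomes of the bonds already there? C7-C5 drops to a single bond. C4-C3 drops to a single bond. C5-C4 rises to a double bond. C2-S9 drops to a single bond. And what is new in the product `CC[C@@:2]1(C)[CH2:7][CH:5]=[C:4](Cl)[CH2:3][S:9]1`? You now have a ring of six atoms with S9 as its sulfur, and C2 has become a stereocentre bearing the ethyl group, the methyl group, S9 and C7. Geometries from B3LYP-D3(BJ)/def2-SVP; on them electronic energies in the gas phase, barriers from the separated molecules. 8.1 kcal/mol at B3LYP-D3(BJ)/def2-SVP, 11.3 kcal/mol at B3LYP-D3(BJ)/def2-TZVP: this step's barrier moves by +3.2 kcal/mol between the two. The class's own record, 148 steps computed alike: a median move of +3.6 kcal/mol, eight of ten from +2.6 kcal/mol to +4.5 kcal/mol: this step lies inside that span. For a next step computed alike expect the barrier at B3LYP-D3(BJ)/def2-TZVP within 1.0 kcal/mol of its barrier at B3LYP-D3(BJ)/def2-SVP plus the class's median: no fewer than eight of ten counted steps lay within the allowance. The bare distance between this step's two barriers is 3.2 kcal/mol; the class's median added gives a sum of 11.7 kcal/mol, 0.4 kcal/mol away: within the allowance. This step belongs to the 148 steps counted.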